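`O=c1o[cH:3][cH:6][cH:4][cH:2]1.Cc1ccc([CH:9]=[CH2:8])cc1>>Cc1ccc([C@H:9]2[C@@H:2]3C(=O)O[C@@H:3]([CH:6]=[CH:4]3)[CH2:8]2)cc1`

`O=c1o[cH:3][cH:6][cH:4][cH:2]1.COB(OC)[CH:9]=[CH2:8]>>COB(OC)[C@H:9]1[C@@H:2]2C(=O)O[C@@H:3]([CH:6]=[CH:4]2)[CH2:8]1`

Taken from left to right as drawn, each of the two reactions is a Diels-Alder reaction of a 2-pyrone with an alkene.

The 4-methylphenyl member and the dimethoxyboryl member share the pyrone `O=c1[cH:2][cH:4][cH:6][cH:3]o1` on the left-hand side, with C2 beside the carbonyl carbon, C3 beside the ring oxygen, and C4 and C6 between them. Its partner on that side is in each case an alkene whose double bond joins C9 to a methylene end, C8. In the 4-methylphenyl member this alkene is `[CH2:8]=[CH:9]c1ccc(C)cc1`, in the dimethoxyboryl member `[CH2:8]=[CH:9]B(OC)OC`. The right-hand side of each is one molecule, `Cc1ccc([C@@H:9]2[CH2:8][C@@H:3]3[CH:6]=[CH:4][C@H:2]2C(=O)O3)cc1` and `COB(OC)[C@@H:9]1[CH2:8][C@@H:3]2[CH:6]=[CH:4][C@H:2]1C(=O)O2` respectively. That molecule has two bonds that the left-hand side lacks: C2-C9 and C3-C8. With them a six-membered carbon ring closes through C2, C9, C8, C3, C6 and C4, and the carbonyl carbon and the ring oxygen form a two-atom bridge between C2 and C3. No link between two atoms is gone. C9-C8 drops to a single bond, as do C2-C4 and C6-C3, and C4-C6 rises to a double bond. The one group that is changed stands on C9. In the 4-methylphenyl member, C9 carries a benzene ring through one ring carbon, with the methyl group para to that carbon; in the dimethoxyboryl member, C9 carries a boron atom that bears two methoxy groups. On both sides the group sits directly on an atom whose bonds change: on the left-hand side on the alkene carbon C9, on the right-hand side on the ring carbon C9, bonded to C2 and C8. C3 stands two bonds from C9 on the right-hand side, through C8.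

Either member's reaction energy is a difference between the separate, relaxed molecules of the two sides: right-hand side less left-hand side; two reaction energies within 1.0 kcal/mol of each other are too close to call; otherwise the more negative one is named as the lower; the structures of reactants and products were optimised once, at B3LYP-D3(BJ)/def2-SVP, and both levels use them; the four reaction energies are electronic energies, computed for the gas phase.

The 4-methylphenyl member has a reaction energy of -25.1 kcal/mol at M06-2X/def2-TZVP, the dimethoxyboryl member one of -26.2 kcal/mol; the difference comes to 1.1 kcal/mol, and the lower value belongs to the dimethoxyboryl member.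

At ωB97M-V/def2-TZVP the reaction energy of the 4-methylphenyl member is -29.1 kcal/mol and that of the dimethoxyboryl member -29.7 kcal/mol: a difference of 0.6 kcal/mol, too close to call.

On paper, the dimethoxyboryl member's reaction forwards and the 4-methylphenyl member's backwards add up to an exchange, whose energy is the dimethoxyboryl member's reaction energy less the 4-methylphenyl member's.

As the level changes, the 4-methylphenyl member's reaction energy shifts by -4.0 kcal/mol, the dimethoxyboryl member's by -3.5 kcal/mol: the difference goes from -1.1 kcal/mol to -0.6 kcal/mol, a change of 0.5 kcal/mol.

The count for this class covers 168 pairs built from 123 reactions: 0.3 kcal/mol is the median size of a difference's change, 3.8 kcal/mol that of a reaction energy's shift; in eight pairs out of ten the change is 0.5 kcal/mol or less; a lower member is named at M06-2X/def2-TZVP in 108 pairs; at ωB97M-V/def2-TZVP that member stays lower in 97, gives way in none, and the call is too close in 11; the pairs counted for the class include this pair.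

In the case of one more pair from this class, carry the difference at M06-2X/def2-TZVP over unchanged; eight times out of ten the difference at ωB97M-V/def2-TZVP lies within 0.5 kcal/mol of that; of the 108 ranked pairs the ranking survives in 97; one reaction energy alone shifts by 3.8 kcal/mol in the median, at least double the 0.3 kcal/mol of a difference; the counts compare one setting with the other and give no verdict on either level.

The rule, applied to this pair, misses by 0.5 kcal/mol, within the 0.5 kcal/mol allowed; the dimethoxyboryl member lies lower at M06-2X/def2-TZVP, while at ωB97M-V/def2-TZVP no lower member can be named.

How often such an estimate holds was counted on some computed cases of the class; for further cases it may hold less often.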